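What did the forecaster have in front of it? The drawn step: `CC(C)(C)[CH2:10]/[CH:9]=[CH:1]\[CH:2]=[CH:8]/[C:4](F)=[CH2:6]>>CC(C)(C)/[CH:10]=[CH:9]/[CH:1]=[CH:2]\[CH:8]=[C:4](\F)[CH3:6]`. The forecaster thought the two groups should matter only modestly. The tert-butyl group on C10 was expected to stay out of the path of the migrating hydrogen. The fluorine on C4 was expected to exert no strong pull, since it would be vinylic on both sides.

What can be read off the drawing needs no forecast. H10 leaves C10 and arrives at C6, the methylene end of the chain C10, C9, C1, C2, C8, C4, C6. The H10-C10 bond breaks and the H10-C6 bond forms. Along the chain, C9-C1, C2-C8 and C4-C6 drop to single bonds, while C10-C9, C1-C2 and C8-C4 rise to double bonds. The step drawn here, read from left to right, is a [1,7]-sigmatropic hydrogen shift.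

The forecaster reasoned that the product would be a somewhat more substituted conjugated chain, and it expected a mildly exothermic step. The transition state should then be central, with the hydrogen roughly equidistant from both carbons. The forecaster judged that both partial bonds should be clearly stretched, and it expected the breaking bond to C10 to be very slightly longer than the forming bond to C6. For the height, the forecaster reasoned that the flexible chain would have to coil into a tight arrangement. That coiling should cost entropy, and it should put the free energy of activation somewhat above the electronic barrier.

Each of these claims can be tested, one at a time. Does one saddle point lead from one side to the other? The search ends at a structure with a single imaginary frequency of 1478i cm-1, and the path has a single stage.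

How stretched is the bond that breaks? The path starts from an H10-C10 distance of 1.11 Å at the reactant end of the path. The saddle point has an H10-C10 distance of 1.36 Å at the transition state; the forecast of 1.40 Å for H10-C10 came out 0.04 Å too long, which counts as a hit.

And how close has the hydrogen come to its new carbon? The path ends with an H10-C6 distance of 1.10 Å at the product end of the path. The same saddle point has an H10-C6 distance of 1.39 Å at the transition state; the forecast of 1.38 Å for H10-C6 came out 0.01 Å too short, which counts as a hit.

Distances leave a question open: how much of each bond is actually there? By bond order is meant the Wiberg bond order in the IAO basis, by charge the IAO charge, at B3LYP-D3(BJ)/def2-SVP. The saddle point carries an H10-C6 bond order of 0.44 at the transition state beside an H10-C10 bond order of 0.46. H10-C6 stands at 47% of its change in bond order, and H10-C10 stands at 50% of its change in bond order. On average the two forming and breaking bonds stand at 48% of their change in bond order, with a synchronicity of 0.96 at the transition state. The blind forecast that the transition state would be central holds: the saddle point is central. At the transition state, H10-C10 and H10-C6 are about equally far along.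

What is the chain doing meanwhile? For the bonds drawn double in the product, the saddle point has a C10-C9 bond order of 1.34 at the transition state, a C1-C2 bond order of 1.41 and a C8-C4 bond order of 1.39. For those drawn double in the reactant, it has a C9-C1 bond order of 1.46, a C2-C8 bond order of 1.43 and a C4-C6 bond order of 1.35.

What charge does the travelling hydrogen carry? The start of the path has H10 with a charge of 0.13 e at the reactant end of the path, and the saddle point has H10 with a charge of 0.15 e at the transition state.

That leaves the energies, and their terms must be fixed before any of them can be read. The level is ωB97M-V/def2-TZVP//B3LYP-D3(BJ)/def2-SVP in the gas phase and the energies are given in free energy (low modes after Grimme, 1 atm), unless something else is named; a barrier is counted from the reactant at its lowest located minimum. How do the two sides compare? Between them the calculation arrives at a reaction energy in free energy (low modes after Grimme, 1 atm) between the separate, relaxed molecules of the two sides at ωB97M-V/def2-TZVP//B3LYP-D3(BJ)/def2-SVP in the gas phase that comes to -5.6 kcal/mol.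

Does a surrounding medium alter the climb? Going from the gas phase to the SMD (solvation model based on density) continuum model of acetonitrile at B3LYP-D3(BJ)/def2-SVP, in electronic energy, moves the barrier, counted from the reactant at its lowest located minimum, by 0.1 kcal/mol, which counts as about the same.

And how much of the height depends on the method chosen? Keeping the structures of the saddle point and of the minima on both sides as B3LYP-D3(BJ)/def2-SVP gave them, the barrier in free energy (low modes after Grimme, 1 atm) above the reactant at its lowest located minimum in the gas phase is 18.7 kcal/mol at B3LYP-D3(BJ)/def2-SVP, 19.7 kcal/mol at B3LYP-D3(BJ)/6-31G(d), 16.7 kcal/mol at PBE0-D3(BJ)/def2-SVP, 21.7 kcal/mol at ωB97X-D/def2-TZVP and 24.1 kcal/mol at ωB97M-V/def2-TZVP. The blind forecast of 24.5 kcal/mol for the barrier in free energy (low modes after Grimme, 1 atm) above the reactant at its lowest located minimum at ωB97M-V/def2-TZVP//B3LYP-D3(BJ)/def2-SVP in the gas phase came out 0.4 kcal/mol too high, which counts as a hit.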